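On seeing `[cH:1]1[cH:8]c2SCCC(c2c[c:6]1NC(c1ccc(cc1)C(O)=O)=O)(C)C.[CH3:3]>>C1(C)(C)C2C(=[CH:8][C@@H:1]([CH3:3])[C:6](C=2)NC(=O)c2ccc(C(O)=O)cc2)SCC1`, the forecaster thought that forming C1-C3 would turn the ring into a cyclohexadienyl radical. In kind, the step is an attack of a small carbon radical on a ring carbon of a six-membered aromatic ring. The forecaster expected the spin to spread mainly over C6, C8 and the ring carbon bearing the alkyl group. It reasoned that the lone pair of the amide nitrogen on C6 would stabilise the adjacent radical centre. The alkyl group should add a small further stabilisation. The ring was thought to be somewhat more reactive than plain benzene. The barrier should feel only part of the product stabilisation, since the transition state would be early. The forecaster reasoned that the nearly neutral methyl radical would gain little from polar effects. It reasoned that the free energy barrier would consist of an electronic and enthalpic part plus an entropic penalty for bringing two separated species together at the standard state. Vibrational contributions should offset that penalty slightly. The forecaster concluded that the addition would be exothermic in enthalpy and the transition state early. The forming C1-C3 bond should therefore remain long at the saddle point.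

As drawn, C3 is the carbon of the methyl radical and C1 is a ring carbon bearing hydrogen. In the product C1 carries the methyl group and a hydrogen, C1-C6 and C8-C1 each drop to a single bond, and the radical centre is drawn on C6, the carbon bearing the amide nitrogen.

OrbMol v2 (a neural network potential) gave energies and geometries. Counting starts at the separated molecules, in gas-phase free energy (298 K and 1 atm, low modes after Grimme). The step comes out with a reaction energy of -3.4 kcal/mol between the isolated, relaxed molecules of both sides. For the transition state the calculation shows a barrier of 18.9 kcal/mol; the blind forecast of 16.5 kcal/mol for the barrier came out 2.4 kcal/mol too low. One starting conformer stands behind the barrier.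

The geometry comes next. The reactant has C1-C6 measuring 1.39 Å at the start of the path and C8-C1 at 1.38 Å at the path's start. The product has C1-C3 measuring 1.55 Å at the path's product end, C1-C6 at 1.50 Å at the product end and C8-C1 at 1.49 Å at the end of the path. The optimised transition state has C1-C6 at 1.42 Å at the saddle point and C8-C1 at 1.40 Å in the transition state. The new bond stands at the same saddle point with C1-C3 at 2.20 Å in the transition structure; the forecast of 2.30 Å for C1-C3 came out 0.10 Å too long. The potential was trained to match ωB97M-V/def2-TZVPD. The energy of the separated reactants was raised by four tenths of a kcal/mol, a shift fitted to DFT on like steps.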